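`C[C:5]#[N+:6][C-:4](C1CCCC1)[CH:8]=[CH2:1]>>C[C:5]1=[N:6][C:4](C2CCCC2)=[CH:8][CH2:1]1`

`CO[C-:4]([CH:8]=[CH2:1])[N+:6]#[C:5]C>>CO[C:4]1=[CH:8][CH2:1][C:5](C)=[N:6]1`

As drawn, from left to right, either reaction is a 1,5-electrocyclisation of a C-vinyl nitrile ylide.

Both reactions start from the same chain of five atoms: C5, which bears a methyl group, then N6, C4, C8 and the terminal methylene carbon C1. In each reactant, C5 is triply bonded to N6, which carries a formal positive charge. N6 is bonded to C4, which carries a formal negative charge, and C4 is bonded to the vinyl unit, in which C8 is doubly bonded to C1. The two ends of the chain join: C5-C1 forms, and no bond breaks as drawn. In the same step, C8-C1 drops to a single bond and C4-C8 rises to a double bond, while the triple bond between C5 and N6 is drawn double in the product. The one group that differs stands on C4: the cyclopentyl member has a cyclopentyl ring there, attached through a ring carbon, and the methoxy member has a methoxy group, attached through its oxygen. C4 is neither end of the new bond; it lies next to N6 and C8, which are bonded to C5 and C1 respectively. Each product is an uncharged five-membered ring holding one nitrogen atom, with the methyl group and the varied group as its two substituents.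

Electronic energy and the gas phase hold for every barrier here; which barrier is the lower is said only for gaps over 1.0 kcal/mol; the zero of both barriers is the reactant at its lowest located minimum; both levels are asked on one set of geometries, optimised at B3LYP-D3(BJ)/def2-SVP. At B3LYP-D3(BJ)/def2-SVP, the cyclopentyl member has a barrier of 11.5 kcal/mol and the methoxy member one of 10.1 kcal/mol; between the two lies a gap of 1.4 kcal/mol, the methoxy member being the lower. The cyclopentyl member comes to a barrier of 8.8 kcal/mol at ωB97M-V/def2-TZVP, the methoxy member to one of 7.8 kcal/mol: 1.0 kcal/mol apart, and so too close to call. With the change of level the cyclopentyl member's barrier moves by -2.7 kcal/mol and the methoxy member's by -2.3 kcal/mol; the methoxy member's barrier less the cyclopentyl member's makes a gap of -1.4 kcal/mol before the change and of -1.0 kcal/mol after, a move of 0.4 kcal/mol. Taking the counted pairs of the class together, 112 pairs of 98 reactions, a barrier's move has a median size of 2.3 kcal/mol, a gap's move one of 0.4 kcal/mol, and eight of ten gaps move by no more than 0.8 kcal/mol; 57 of the pairs have a gap that is called at B3LYP-D3(BJ)/def2-SVP: at ωB97M-V/def2-TZVP the order is kept in 44 of these, turned round in none and too close to call in 13; this pair is one of those counted. With a further pair of the class in view, the gap at B3LYP-D3(BJ)/def2-SVP carries over to ωB97M-V/def2-TZVP as it is, within 0.8 kcal/mol in eight cases of ten; a barrier by itself moves by 2.3 kcal/mol in the median, at least twice as far as a gap (0.4 kcal/mol); what is counted is how the change of level carries through a pair, not the error of either level. This pair's gap moves by 0.4 kcal/mol, within the 0.8 kcal/mol that eight of ten keep; and the order that is called at B3LYP-D3(BJ)/def2-SVP cannot be called at ωB97M-V/def2-TZVP.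

How often such an estimate holds was counted on some computed cases of the class; for further cases it may hold less often.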